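We start where the forecaster started, with nothing but the drawing on the board: `C1C[N+:1]([O-:4])=[CH:8]C1.C/[CH:9]=[CH:7]/[N+](=O)[O-]>>C[C@H:9]1[O:4][N:1]2CCC[C@@H:8]2[C@@H:7]1[N+](=O)[O-]`. The forecaster reasoned at once that the nitro group should make this alkene strongly electron-poor. The step drawn here, read from left to right, is a 1,3-dipolar cycloaddition of a nitrone to an alkene. Partner A is `[O-:4][N+:1]1=[CH:8]CCC1`, which bears N1, O4 and C8, and partner B is `C/[CH:9]=[CH:7]/[N+](=O)[O-]`, which bears C7 and C9.

Let us read the drawing slowly, atom by atom, before we go back to that reasoning. Partner A is a ring of five atoms. In that ring C8 is doubly bonded to N1, and N1 carries O4, with a positive formal charge on N1 and a negative one on O4. In partner B the double bond joins C7 and C9; C7 carries the nitro group, and C9 carries the methyl group. On the product side two bonds have formed, C8-C7 and O4-C9. C8-N1 drops to a single bond, C7-C9 drops to a single bond, and a new ring closes through O4, N1, C8, C7 and C9.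

Now back to the forecaster at the board. The forecaster pictured the filled orbital of the nitrone pushing into the empty orbital of the alkene. The forecaster mistook C8 for the better nucleophile, which in a nitrone is the oxygen, and reasoned that C7 should develop partial negative character beside the nitro group. The forecaster expected a pronounced electronic asymmetry to make C8-C7 clearly the shorter of the two forming bonds at the transition state. O4-C9 would stay clearly the longer one. For the height of the climb, the forecaster reasoned that the nitro group should bring the barrier down. The preformed complex should already have gained some stabilization, and the forecaster argued from there to a single estimate. The forecaster judged that one advanced bond, one weak bond and a strongly exothermic reaction should add up to an early transition state.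

So we put the forecast aside and turn to the calculation, starting with the shape of the path. Along the path the bonds change in one stage.

Next we look at the two contacts in the optimised saddle point. The carbon-carbon contact comes in with C8-C7 at 2.28 Å at the transition state: the forecast of 2.12 Å for C8-C7 came out 0.16 Å too short. The oxygen end shows O4-C9 at 1.81 Å. The forecast of 2.40 Å for O4-C9 came out 0.59 Å too long. For comparison, the finished ring has C8-C7 at 1.57 Å at the product end of the path and O4-C9 at 1.44 Å.

Lengths alone leave us short of a common yardstick, so we bring one in. By bond order is meant the Wiberg bond order in the IAO basis, by charge the IAO charge, at B3LYP-D3(BJ)/def2-SVP. The two new contacts carry a bond order of 0.31 for C8-C7 at the transition state and a bond order of 0.54 for O4-C9. The three bonds of the old framework carry a bond order of 1.40 for C8-N1, a bond order of 1.30 for C7-C9 and a bond order of 1.14 for O4-N1. Expressed as progress, C8-C7 stands at 32% of its change in bond order, while O4-C9 stands at 55% of its change in bond order. At the transition state, O4-C9 is further along than C8-C7. The two forming bonds have made 44% of their change in bond order on average at the transition state. The blind forecast that the transition state would be early does not hold: the transition state is central.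

Now the electrons, and we begin with the two partners as wholes. At the saddle point, partner A has given up 0.17 e of charge at the transition state, and partner B has taken up 0.17 e of charge at the transition state. We set each of two atoms beside itself along the path. The oxygen has O4 with a charge of -0.51 e at the reactant end of the path and O4 with a charge of -0.38 e at the transition state. The methyl-bearing carbon has C9 with a charge of -0.04 e at the reactant end of the path and C9 with a charge of 0.01 e at the transition state.

The separate partners come next, with their frontier orbitals on the board. Partner A offers the HOMO of partner A at -5.8 eV at B3LYP-D3(BJ)/def2-SVP and the LUMO of partner A at -0.4 eV at B3LYP-D3(BJ)/def2-SVP. Partner B offers the HOMO of partner B at -8.0 eV at B3LYP-D3(BJ)/def2-SVP and the LUMO of partner B at -2.4 eV at B3LYP-D3(BJ)/def2-SVP. Crossing between them, the gap from the HOMO of partner A to the LUMO of partner B at B3LYP-D3(BJ)/def2-SVP, 3.4 eV, is smaller than the gap from the HOMO of partner B to the LUMO of partner A at B3LYP-D3(BJ)/def2-SVP, 7.5 eV.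

That leaves the energies, and we should fix our convention before writing any of them down. Here it is: what follows is electronic energy at ωB97M-V/def2-TZVP on geometries from B3LYP-D3(BJ)/def2-SVP in the gas phase, with each barrier counted from the complex of the two partners, wherever nothing else is named. We begin with the price of reshaping each partner. The electronic distortion energy of partner B at B3LYP-D3(BJ)/def2-SVP in the gas phase, 15.8 kcal/mol, is larger than that of partner A, 14.5 kcal/mol. Once reshaped, the two partners meet with an electronic interaction energy of -34.6 kcal/mol between the two distorted partners at the transition state at B3LYP-D3(BJ)/def2-SVP in the gas phase. The step as a whole carries a reaction energy of -21.9 kcal/mol between the minima at the two ends of the path, in electronic energy at ωB97M-V/def2-TZVP//B3LYP-D3(BJ)/def2-SVP in the gas phase.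

And how high is the climb itself? With the saddle point and the minima on both sides kept as optimised at B3LYP-D3(BJ)/def2-SVP, the barrier in electronic energy above the complex of the two partners in the gas phase comes to 11.0 kcal/mol at B3LYP-D3(BJ)/def2-SVP, 11.2 kcal/mol at M06-2X/6-311+G(d,p), 8.2 kcal/mol at PBE0-D3(BJ)/def2-SVP, 10.0 kcal/mol at PBE0-D3(BJ)/def2-TZVP and 11.8 kcal/mol at ωB97M-V/def2-TZVP. The blind forecast of 11.0 kcal/mol for the barrier in electronic energy above the complex of the two partners at ωB97M-V/def2-TZVP//B3LYP-D3(BJ)/def2-SVP in the gas phase came out 0.8 kcal/mol too low, which counts as a hit.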